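We write the same two structures at the head of the board for both paths: `N#CC#[N+][O-]` and `C=C(F)C(=O)OC`. With labels on the reacting atoms, they read `N#C[C:8]#[N+:1][O-:4]` and `COC(=O)[C:2](F)=[CH2:5]`. In the nitrile oxide, C8 carries the cyano group and is drawn with a triple bond to N1. N1 bears the formal positive charge and O4 the formal negative one. In the alkene, C2 carries the fluorine and the ester group, and C5 is the methylene end of the double bond C2-C5.

The fork lies in which alkene carbon meets which end of the nitrile oxide. Each path makes one new carbon-carbon bond and one new carbon-oxygen bond. We name each path by the partner of the substituted carbon, C2.

On the substituted carbon at oxygen path, written out as `N#C[C:8]#[N+:1][O-:4].COC(=O)[C:2](F)=[CH2:5]>>COC(=O)[C@:2]1(F)[O:4][N:1]=[C:8](C#N)[CH2:5]1`, C8-C5 and O4-C2 form. The product is `COC(=O)[C@@:2]1(F)[CH2:5][C:8](C#N)=[N:1][O:4]1`. Its ring runs from C2 through O4, N1 and C8 to C5, and the methylene C5 lies between C2 and C8.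

On the substituted carbon at carbon path, written out as `N#C[C:8]#[N+:1][O-:4].COC(=O)[C:2](F)=[CH2:5]>>COC(=O)[C@:2]1(F)[C:8](C#N)=[N:1][O:4][CH2:5]1`, C8-C2 and O4-C5 form. The product is `COC(=O)[C@@:2]1(F)[CH2:5][O:4][N:1]=[C:8]1C#N`. Its ring runs from C2 through C8, N1 and O4 to C5, and the methylene C5 is bonded to the ring oxygen.

Both products hold a five-membered ring, and C2 keeps the fluorine and the ester group in each. C8 keeps the cyano group. In both, C2-C5 drops to a single bond, and C8-N1 is drawn as a double bond in the ring. The formal charges on N1 and O4 are absent from both drawn products.

We need one convention for what comes next: bond orders are Wiberg bond orders in the IAO basis, at B3LYP-D3(BJ)/def2-SVP. Now the open questions. How far have the new bonds come at each transition state? Do the two bonds of a path keep an even pace? How high is each barrier? How do the two rings compare in energy?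

We walk each path up to its saddle point. The calculation has the reacting atoms of both transition states in a ring of five atoms, with the ester carbonyl group s-cis to the double bond C2-C5 in each. We begin with the pair C8-C5 and O4-C2. C8-C5 stands at 30% of its change in bond order at the transition state of the substituted carbon at oxygen path, and O4-C2 stands at 16% of its change in bond order.

Now we go back to the fork and take the other branch, with the pair C8-C2 and O4-C5. C8-C2 stands at 29% of its change in bond order at the transition state of the substituted carbon at carbon path, and O4-C5 stands at 30% of its change in bond order.

With both saddle points on the board, we turn to their heights. Energies are given in electronic energy at ωB97M-V/def2-TZVP//B3LYP-D3(BJ)/def2-SVP in the gas phase, unless something else is named, and a barrier is counted from the separated molecules. In the calculation, going from the substituted carbon at oxygen path to the substituted carbon at carbon path raises the barrier in electronic energy above the separated molecules at ωB97M-V/def2-TZVP//B3LYP-D3(BJ)/def2-SVP in the gas phase by 3.3 kcal/mol, from 11.9 kcal/mol to 15.2 kcal/mol. For the fork we drew, the substituted carbon at oxygen path is favoured over the substituted carbon at carbon path, of the paths computed.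

Now we set the two transition states side by side, one question at a time. Where do they stand along their paths? The transition state is early in both paths. How much of the bond change has been made at each? The mean share of their change in bond order that the two forming bonds have made at the transition state of the substituted carbon at oxygen path, 23%, is smaller than that at the transition state of the substituted carbon at carbon path, 30%. And how even is the pace of the two new bonds? The synchronicity at the transition state of the substituted carbon at oxygen path, 0.69, is smaller than that at the transition state of the substituted carbon at carbon path, 0.99.

We still owe an answer on the two rings. How do they compare? The reaction energy in electronic energy between the separate, relaxed molecules of the two sides at ωB97M-V/def2-TZVP//B3LYP-D3(BJ)/def2-SVP in the gas phase on the substituted carbon at oxygen path, -55.6 kcal/mol, is lower than that on the substituted carbon at carbon path, -47.0 kcal/mol.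

A further pair of barriers belongs on the board. The barrier in electronic energy above the separated molecules at B3LYP-D3(BJ)/def2-SVP in the gas phase on the substituted carbon at oxygen path, 8.2 kcal/mol, is lower than that on the substituted carbon at carbon path, 11.8 kcal/mol.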